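In `C[C:4]#[N+:3][N-:9]c1ccccc1.C[C:2]#[C:8]C=O>>C[c:4]1[n:3][n:9](-c2ccccc2)[c:2](C)[c:8]1C=O`, the bonds to be made are C4-C8 and N9-C2. As drawn, from left to right, this step is a 1,3-dipolar cycloaddition of a nitrile imine to an alkyne. The nitrile imine `C[C:4]#[N+:3][N-:9]c1ccccc1` is a chain of three reacting atoms, C4, N3 and N9. C4 carries a methyl group and is joined to N3 by a triple bond. N3 bears a formal positive charge and is joined by a single bond to N9, which bears a formal negative charge and a phenyl group. The alkyne `C[C:2]#[C:8]C=O` has its triple bond between C2 and C8; C2 carries a methyl group, and C8 carries an aldehyde group. On the product side stands one molecule, `C[c:4]1[n:3][n:9](-c2ccccc2)[c:2](C)[c:8]1C=O`, a pyrazole that holds every atom of both reactants. Its five-membered ring runs C4, N3, N9, C2, C8 and back to C4, and its drawing has no formal charges. The new bond C4-C8 joins the methyl-bearing carbon of the nitrile imine to the aldehyde-bearing carbon of the alkyne. The new bond N9-C2 joins the phenyl-bearing nitrogen to the methyl-bearing carbon of the alkyne. Gone on the product side are the triple bonds between C4 and N3 and between C8 and C2; each of these atom pairs remains linked by a bond of the ring. A reaction energy is the difference between the separate, relaxed molecules of the two sides; the comparison is of electronic energies in the gas phase; one set of geometries, optimised at B3LYP-D3(BJ)/def2-SVP, serves both levels. The reaction energy of this step is -101.8 kcal/mol at B3LYP/def2-SVP, -111.2 kcal/mol at B3LYP-D3(BJ)/def2-SVP; that is a shift of -9.4 kcal/mol. Among the 384 steps counted for this class, the shift has its median at -7.7 kcal/mol; -9.7 kcal/mol to -5.3 kcal/mol holds eight of ten; this step, one of those counted, lies inside that span. As to a further step of the class, take 7.7 kcal/mol off its reaction energy at B3LYP/def2-SVP to estimate the one at B3LYP-D3(BJ)/def2-SVP, allowing 2.4 kcal/mol, as far as that span reaches from the median; that margin is on the change of level alone. Worked on this step, -101.8 kcal/mol less 7.7 kcal/mol makes -109.5 kcal/mol; at B3LYP-D3(BJ)/def2-SVP the calculation gives -111.2 kcal/mol, a gap of 1.7 kcal/mol, inside the margin.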